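`CC(=O)/[CH:8]=[N+:6](/C)[O-:1].c1cc([C:7]#[CH:5])ccn1>>CC(=O)[C@@H:8]1[N:6](C)[O:1][CH:5]=[C:7]1c1ccncc1`

`CC(=O)/[CH:8]=[N+:6](/C)[O-:1].N#CC[C:7]#[CH:5]>>CC(=O)[C@@H:8]1[N:6](C)[O:1][CH:5]=[C:7]1CC#N`

As drawn, from left to right, either reaction is a 1,3-dipolar cycloaddition of a nitrone to an alkyne.

The one change between the two structures is the group on C7: a pyridine ring joined through its carbon opposite the ring nitrogen in the 4-pyridyl member, and a methylene carbon carrying a cyano group in the cyanomethyl member. The nitrone is the same molecule in both reactions. C8 carries a hydrogen and an acetyl group and is double-bonded to N6, and N6 carries a methyl group and O1, with a formal plus charge on N6 and a formal minus charge on O1. The partner in each case is a terminal alkyne, with C5 bearing a hydrogen and triple-bonded to C7.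

In both reactions two bonds form: C8-C7 and O1-C5. The C8-N6 bond drops to a single bond, and the C7-C5 bond drops to a double bond. No atom leaves, and the two molecules become one. The changed group sits directly on C7, an atom that gains a bond, and the pyridine ring and the cyano group themselves come through intact. Each product is a ring of five atoms, running C8, N6, O1, C5, C7, with a double bond between C5 and C7 and no formal charges. C8 is now a ring carbon bearing the acetyl group and its hydrogen, and N6 keeps its methyl group.

Electronic energy and the gas phase apply to every barrier here; two barriers that lie 1.0 kcal/mol or less apart count as too close to call; a barrier means, for both members, the height above the separated molecules; no structure is optimised anew for either level: the geometries are those of B3LYP-D3(BJ)/def2-SVP. At B3LYP-D3(BJ)/def2-SVP the barrier is 7.7 kcal/mol for the 4-pyridyl member and 5.1 kcal/mol for the cyanomethyl member; the cyanomethyl member's is the lower by 2.6 kcal/mol. At B3LYP-D3(BJ)/def2-TZVP the calculation gives 12.3 kcal/mol for the 4-pyridyl member and 9.9 kcal/mol for the cyanomethyl member: the two lie 2.4 kcal/mol apart, and the cyanomethyl member has the lower barrier. The change from B3LYP-D3(BJ)/def2-SVP to B3LYP-D3(BJ)/def2-TZVP moves the 4-pyridyl member's barrier by +4.6 kcal/mol and the cyanomethyl member's by +4.8 kcal/mol; the gap between the two, counted as the cyanomethyl member's barrier less the 4-pyridyl member's, changes from -2.6 kcal/mol to -2.4 kcal/mol, by 0.2 kcal/mol. For the 266 pairs counted in this class, which 274 reactions make up, the median size of a barrier's move is 4.9 kcal/mol, that of a gap's move 0.4 kcal/mol; 0.8 kcal/mol or less is the move of eight gaps in ten; among the 183 pairs with a called gap at B3LYP-D3(BJ)/def2-SVP the order is the same at B3LYP-D3(BJ)/def2-TZVP for 165, the other way round for none and too close to call for 18; the count takes in this pair too. Where a further pair of the class comes in, the estimate of the gap at B3LYP-D3(BJ)/def2-TZVP is the gap at B3LYP-D3(BJ)/def2-SVP, to within 0.8 kcal/mol in eight cases of ten; against a gap's 0.4 kcal/mol, a barrier's own median move is 4.9 kcal/mol: twice as much or more; what is counted is what the change of level does to a pair's gap, not the error of either level. For this pair the gap's move is 0.2 kcal/mol: within the 0.8 kcal/mol that covers eight cases of ten; the order of the two holds, with the cyanomethyl member the lower at B3LYP-D3(BJ)/def2-SVP as at B3LYP-D3(BJ)/def2-TZVP.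

How often such an estimate holds was counted on some computed cases of the class; for further cases it may hold less often.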